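`c1ccc([CH:3]=[N+:6]=[N-:1])cc1.FC(F)[C:4]#[CH:9]`

Okay, two reactions, and I start with what they share. Both use the same partner, `FC(F)[C:4]#[CH:9]`: a triple bond between C4 and C9, with the difluoromethyl group on C4 and a hydrogen on C9. Both also bring a diazo unit, where C3 is joined to N6 and N6 to the terminal nitrogen N1.

I write one of the two out in full: `c1ccc([CH:3]=[N+:6]=[N-:1])cc1.FC(F)[C:4]#[CH:9]>>FC(F)[C:4]1=[CH:9][C@@H:3](c2ccccc2)[N:6]=[N:1]1`. I read the bonds off that drawing. C3-C9 forms. N1-C4 forms. C3-N6 drops to a single bond. The product ring has five atoms: C3, N6, N1, C4 and C9. Its two double bonds are N1-N6 and C4-C9.

Now the one change. C3 carries a hydrogen and one further group. In `c1ccc([CH:3]=[N+:6]=[N-:1])cc1` that group is phenyl. In `CC(C)(C)[CH:3]=[N+:6]=[N-:1]` it is tert-butyl. So the varied group sits directly on an atom that gains a bond.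

That gives me my questions. What does the swap do to the barrier? What happens at C3-C9, the new bond on the carbon that carries the group? What happens at N1-C4, the new bond at the other end of the diazo unit?

I fix the convention before I touch any energy: barriers are counted from the separated molecules; unless something else is named they are given in electronic energy, in the gas phase, at ωB97M-V/def2-TZVP//B3LYP-D3(BJ)/def2-SVP. For the swap on C3, going from the phenyl member to the tert-butyl member lowers the barrier in electronic energy above the separated molecules at ωB97M-V/def2-TZVP//B3LYP-D3(BJ)/def2-SVP in the gas phase by 2.9 kcal/mol, from 12.4 kcal/mol to 9.5 kcal/mol.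

Now the two transition states, one bond at a time. I begin at the carbon that carries the group, with C3-C9. The phenyl member has a C3-C9 distance of 2.22 Å at the transition state of the phenyl member. The tert-butyl member has a C3-C9 distance of 2.25 Å at the transition state of the tert-butyl member.

Then the other new bond, at the terminal nitrogen. N1-C4 at the transition state of the tert-butyl member, 2.38 Å, is longer than that bond at the transition state of the phenyl member, 2.32 Å.

What charge sits on the atoms at the ends of the two new bonds? I settle the terms here: the charges are IAO charges and the bond orders are of Wiberg's kind, in the IAO basis, at B3LYP-D3(BJ)/def2-SVP. The two members are about the same in the charge on C3, the charge on N1, the charge on C9 and the charge on C4, all at the transition state.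

Next, where on the path does each saddle point lie? The transition state is early in both members.

Where does each step end, once the ring is closed? The reaction energy in electronic energy between the separate, relaxed molecules of the two sides at ωB97M-V/def2-TZVP//B3LYP-D3(BJ)/def2-SVP in the gas phase for the phenyl member, -56.4 kcal/mol, is higher than that for the tert-butyl member, -63.2 kcal/mol.

I finish with one further look at the two barriers. The barrier in electronic energy above the separated molecules at B3LYP-D3(BJ)/def2-SVP in the gas phase for the phenyl member, 9.5 kcal/mol, is higher than that for the tert-butyl member, 6.3 kcal/mol.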